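`C[C@@H:5]1[C:9](=O)[CH:8]=[C:6]1C1CCC1`

I start with the drawing. C5 carries a methyl group and one hydrogen. C6 carries a cyclobutyl ring. C9 carries the carbonyl oxygen. C8 carries one hydrogen and sits between C9 and C6. The reactant holds two four-membered rings: the cyclobutenone ring and the cyclobutyl ring. C5, C9, C8 and C6 make up the cyclobutenone ring. C5 is the saturated ring carbon, and C8-C6 is the ring double bond.

I write the step down: `C[C@@H:5]1[C:9](=O)[CH:8]=[C:6]1C1CCC1>>C/[CH:5]=[C:6](/C1CCC1)[CH:8]=[C:9]=O`. The step drawn here, read from left to right, is an electrocyclic ring opening of a cyclobutenone to a vinylketene.

One bond breaks, and it is C9-C5. That cuts the ring open. I check the rest of the drawing. C6-C5 rises to a double bond. C9-C8 rises to a double bond. C8-C6 drops to a single bond. C9 keeps its oxygen, so the open chain ends in the ketene group. The methyl group stays on C5, and the cyclobutyl ring stays on C6.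

Now I set down what a forecaster expected from these structures alone. The forecaster reasoned that the growing ketene and the alkyl groups would lower the barrier. The forecaster expected the breaking bond to be stretched at the transition state, with the ketene only partly developed. The forecaster concluded that the transition state would lie near the middle. It pictured one concerted motion with no intermediate and no hidden second stage.

Now I turn to the calculation. Unless something else is named, an energy here is an electronic energy at B3LYP-D3(BJ)/def2-SVP in the gas phase, and a barrier is counted from the minimum at the reactant end of the path. By bond order is meant the Wiberg bond order in the IAO basis.

The bond to watch is C9-C5. At 4% of the stretch of the path in which the bonds change the electronic energy at B3LYP-D3(BJ)/def2-SVP in the gas phase is 11.5 kcal/mol above the minimum at the reactant end of the path, with C9-C5 at 1.67 Å (bond order 0.84).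

Where does the transition state lie? The transition state lies at 53% of the stretch of the path in which the bonds change. On its position, the blind forecast that the transition state would be central holds: judged by how far the bond change has come at the transition state, 58% (under 40% early, over 60% late), the transition state is central; the per cent of the stretch says where it lies on the way, which is another measure.

How high is it? The calculation gives a barrier of 32.5 kcal/mol in electronic energy above the minimum at the reactant end of the path at ωB97M-V/def2-TZVP//B3LYP-D3(BJ)/def2-SVP in the gas phase. The path I am following has a barrier of 29.5 kcal/mol in electronic energy above the minimum at the reactant end of the path at B3LYP-D3(BJ)/def2-SVP in the gas phase. The blind forecast of 27.0 kcal/mol for the barrier in electronic energy above the minimum at the reactant end of the path at B3LYP-D3(BJ)/def2-SVP in the gas phase was 2.5 kcal/mol too low.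

Back to C9-C5. At 76% of the stretch of the path in which the bonds change the electronic energy at B3LYP-D3(BJ)/def2-SVP in the gas phase is 24.9 kcal/mol above the minimum at the reactant end of the path, with C9-C5 at 2.33 Å (bond order 0.20). The point at 76% of that stretch is not the path's end: its energy stands 25.3 kcal/mol above the minimum at the product end of the path. The whole step has a -0.4 kcal/mol reaction energy in electronic energy between the minima at the two ends of the path at B3LYP-D3(BJ)/def2-SVP in the gas phase.

What shape does the path take? The blind forecast that the path would run in one stage holds: along the path the bonds change in one stage.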